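Which groups sit on the reacting atoms of `C[C:2](=[O:1])[N-:8][N+:5]#[C:7]C(F)F>>C[c:2]1[o:1][c:7](C(F)F)[n:5][n:8]1`? C7 carries a difluoromethyl group and is triple-bonded to N5. C2 carries a methyl group, is double-bonded to the carbonyl oxygen O1, and is joined to N8 by a single bond.

As drawn, from left to right, this step is a ring closure of an N-acyl nitrile imine to a 1,3,4-oxadiazole.

What is each molecule? The reactant is an open chain with a negative formal charge on N8 and a positive formal charge on N5, and the molecule as a whole is neutral. The product is a five-membered ring of two carbons, two nitrogens and one oxygen, with no formal charges, and the methyl and difluoromethyl groups stand on its two carbons.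

Which bonds change? No bond between labelled atoms is gone. C7-O1 is the one new bond, and it closes the ring. C2-O1 drops to a single bond. N8-C2 rises to a double bond. C7-N5, triple in the reactant, is double in the product.

Reaction energies are differences between the reactant and the product, each at its lowest located minimum; the comparison is of electronic energies in the gas phase; both levels are run on one set of geometries, from B3LYP-D3(BJ)/def2-SVP.

From B3LYP-D3(BJ)/def2-SVP to B3LYP-D3(BJ)/def2-TZVP this step's reaction energy goes from -36.6 kcal/mol to -36.5 kcal/mol: the reaction energy shifts by +0.1 kcal/mol.

Within the class, over 134 counted steps, the median shift is +0.9 kcal/mol, with eight of ten between +0.1 kcal/mol and +1.4 kcal/mol; among those counted, this step lies at the lower end of that span.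

With a further step of this class in hand, add 0.9 kcal/mol to its reaction energy at B3LYP-D3(BJ)/def2-SVP to estimate the one at B3LYP-D3(BJ)/def2-TZVP; 0.8 kcal/mol is the margin, that span's farthest reach from its median; it is the shift's spread that the margin measures: how near either level comes to the true value is another matter.

For this step the rule yields -36.6 kcal/mol plus 0.9 kcal/mol, that is -35.7 kcal/mol, where B3LYP-D3(BJ)/def2-TZVP gives -36.5 kcal/mol, a gap of 0.8 kcal/mol, inside the margin. On the same geometries the more reliable ωB97M-V/def2-TZVP gives this step a reaction energy of -47.0 kcal/mol.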